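Look at the two lactones as drawn: the trifluoromethyl member, `C[C@:3]12[CH:4]=[CH:7][C@H:1]([CH:9]=[C:2]1C(F)(F)F)[C:6](=O)[O:8]2`, and the methoxy member, `CO[C:2]1=[CH:9][C@@H:1]2[CH:7]=[CH:4][C@@:3]1(C)[O:8][C:6]2=O`. In both, C3 carries a methyl group and is bonded to the ring oxygen O8, and C1 is bonded to the carbonyl carbon C6. The trifluoromethyl member loses carbon dioxide in `C[C@@:3]12[CH:4]=[CH:7][C@@H:1]([C:6](=O)[O:8]1)[CH:9]=[C:2]2C(F)(F)F>>C[c:3]1[cH:4][cH:7][cH:1][cH:9][c:2]1C(F)(F)F.O=[C:6]=[O:8]`, and the methoxy member does the same. Two bonds break, C1-C6 and C3-O8. The ring carbons left behind end up in a benzene ring.

The one group that changes sits on C2, the alkene carbon double-bonded to C9. That puts it next to a reacting atom: C2 is bonded to C3, one end of the C3-O8 bond.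

From these drawings the forecaster reasoned that C3-O8 would stretch first. The forecaster expected positive charge to collect on C3 and to spread into the two alkenes. The forecaster thought that a methoxy group on C2 should help spread that charge, which is probably mistaken: C2 is the middle carbon of an allyl unit, so resonance cannot carry the charge onto it or into the methoxy group. A trifluoromethyl group beside C3 should pull electrons away and should work against that charge. From all this the forecaster concluded that the methoxy member would have the lower barrier by a clear margin.

What follows is electronic energy at ωB97M-V/def2-TZVP on geometries from B3LYP-D3(BJ)/def2-SVP in the gas phase wherever nothing else is named, with each barrier counted from the reactant at its lowest located minimum. The blind forecast that the methoxy member would have the lower barrier does not hold: the barrier in electronic energy above the reactant at its lowest located minimum at ωB97M-V/def2-TZVP//B3LYP-D3(BJ)/def2-SVP in the gas phase for the trifluoromethyl member, 17.3 kcal/mol, is lower than that for the methoxy member, 18.9 kcal/mol. On the margin, the blind forecast of 2.5 kcal/mol for the gap by which the methoxy member would lie below the other, both barriers taken in electronic energy above the reactant at its lowest located minimum at ωB97M-V/def2-TZVP//B3LYP-D3(BJ)/def2-SVP in the gas phase, came out 4.1 kcal/mol too large. Set side by side in the calculation, the barrier in electronic energy above the reactant at its lowest located minimum at ωB97M-V/def2-TZVP//B3LYP-D3(BJ)/def2-SVP in the gas phase of the methoxy member lies 1.6 kcal/mol above that of the trifluoromethyl member.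

Now to the two transition states, and to the bond beside the group. By bond order is meant the Wiberg bond order in the IAO basis, at B3LYP-D3(BJ)/def2-SVP. Taking C3-O8 against C1-C6 in each member, at the transition state of the trifluoromethyl member, C3-O8 is further along than C1-C6, and C3-O8 is further along than C1-C6 at the transition state of the methoxy member. Across the pair, the two members are about the same in the mean share of their change in bond order that the two breaking bonds have made, the share of its change in bond order that C1-C6 has made and the share of its change in bond order that C3-O8 has made, all at the transition state.

How evenly do the two bonds break in each member? The synchronicity at the transition state of the methoxy member, 0.65, is smaller than that at the transition state of the trifluoromethyl member, 0.71. Where on the path do the two saddle points stand? The transition state is early in both members.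

And where does the step end, once carbon dioxide has gone? The reaction energy in electronic energy between the separate, relaxed molecules of the two sides at ωB97M-V/def2-TZVP//B3LYP-D3(BJ)/def2-SVP in the gas phase for the methoxy member, -40.5 kcal/mol, is higher than that for the trifluoromethyl member, -42.3 kcal/mol.

One more look at the two barriers, on the geometry's own footing: the barrier in electronic energy above the reactant at its lowest located minimum at B3LYP-D3(BJ)/def2-SVP in the gas phase for the methoxy member, 13.7 kcal/mol, is higher than that for the trifluoromethyl member, 12.5 kcal/mol.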